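Before trusting any number, look at what is drawn: `CC(=O)OCC[C:5]#[CH:6].C[S:3][OH:8]>>CC(=O)OCC/[CH:5]=[CH:6]/[S@:3](C)=[O:8]`. What sits on the reacting atoms? C6 is the end of the triple bond and carries one hydrogen. C5 carries a two-carbon chain that ends in the oxygen of the acetate ester. On the other partner, S3 bears a methyl group and O8, and O8 bears H8. Two bonds must form, C5-H8 and C6-S3, and one must break, O8-H8. C5-C6 is drawn triple on the left and double on the right, and S3-O8 goes from single to double. The step drawn here, read from left to right, is a syn addition of a sulfenic acid to an alkyne over five centres, giving the vinyl sulfoxide.

What has to be known now? How high is the saddle point between these two ends, and does that height remain one number when the kind of energy, the method or the surroundings change? A height means nothing until its terms are fixed: here the level is ωB97M-V/def2-TZVP//B3LYP-D3(BJ)/def2-SVP in the gas phase, energies are told in electronic energy and a barrier is measured from the separated molecules, save where something else is named. On those terms, the calculation gives a barrier of 15.0 kcal/mol at ωB97M-V/def2-TZVP//B3LYP-D3(BJ)/def2-SVP in the gas phase, in electronic energy, above the separated molecules.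

That is a bare electronic energy, so the sceptic asks what the vibrations do to it. With zero-point energy included, the same saddle point stands at a barrier of 14.2 kcal/mol at ωB97M-V/def2-TZVP//B3LYP-D3(BJ)/def2-SVP in the gas phase, in electronic energy with zero-point energy, above the separated molecules.

The enthalpy of activation is the enthalpy of the saddle point minus that of the starting molecules, which adds thermal energy and the pressure-volume term to the electronic energy and zero-point energy. For this step the calculation has a barrier of 13.3 kcal/mol at ωB97M-V/def2-TZVP//B3LYP-D3(BJ)/def2-SVP in the gas phase, in enthalpy, above the separated molecules.

And in free energy? Here the saddle point comes out at a barrier of 27.0 kcal/mol at ωB97M-V/def2-TZVP//B3LYP-D3(BJ)/def2-SVP in the gas phase, in free energy (harmonic, 1 atm), above the separated molecules. What happens once the low modes get their own treatment? The answer is a barrier of 27.6 kcal/mol at ωB97M-V/def2-TZVP//B3LYP-D3(BJ)/def2-SVP in the gas phase, in free energy (low modes after Grimme, 1 atm), above the separated molecules.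

The standard state is still an open choice. Moving to it in the harmonic treatment yields a barrier of 25.1 kcal/mol at ωB97M-V/def2-TZVP//B3LYP-D3(BJ)/def2-SVP in the gas phase, in free energy (harmonic, 1 M), above the separated molecules. With the low modes treated as before, the value is a barrier of 25.7 kcal/mol at ωB97M-V/def2-TZVP//B3LYP-D3(BJ)/def2-SVP in the gas phase, in free energy (low modes after Grimme, 1 M), above the separated molecules.

Now hold the structures still and change the method: one set of structures, the saddle point and the minima on both sides as optimised at B3LYP-D3(BJ)/def2-SVP, gives a barrier in electronic energy above the separated molecules in the gas phase of 7.8 kcal/mol at B3LYP-D3(BJ)/def2-SVP, 17.7 kcal/mol at M06-2X/6-311+G(d,p), 17.4 kcal/mol at ωB97X-D/6-311+G(d,p), 14.9 kcal/mol at ωB97X-D/def2-TZVP and 15.0 kcal/mol at ωB97M-V/def2-TZVP. How far does each method stand from the one that made the geometries? First, set against B3LYP-D3(BJ)/def2-SVP, M06-2X/6-311+G(d,p)//B3LYP-D3(BJ)/def2-SVP raises the barrier, counted from the separated molecules, by 9.9 kcal/mol; both barriers are in electronic energy in the gas phase. Next, set against B3LYP-D3(BJ)/def2-SVP, ωB97X-D/6-311+G(d,p)//B3LYP-D3(BJ)/def2-SVP raises the barrier, counted from the separated molecules, by 9.6 kcal/mol; both barriers are in electronic energy in the gas phase. Then comes the third: set against B3LYP-D3(BJ)/def2-SVP, ωB97X-D/def2-TZVP//B3LYP-D3(BJ)/def2-SVP raises the barrier, counted from the separated molecules, by 7.1 kcal/mol; both barriers are in electronic energy in the gas phase.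

What remains is the surrounding medium, tested with two continuum models for each of two solvents. For the first solvent, going from the gas phase to a conductor-like polarizable continuum model of toluene at B3LYP-D3(BJ)/def2-SVP, in electronic energy, raises the barrier, counted from the separated molecules, by 2.0 kcal/mol. The second model of that solvent has its own answer: going from the gas phase to the SMD (solvation model based on density) continuum model of toluene at B3LYP-D3(BJ)/def2-SVP, in electronic energy, raises the barrier, counted from the separated molecules, by 1.9 kcal/mol. For the other solvent, going from the gas phase to a conductor-like polarizable continuum model of acetonitrile at B3LYP-D3(BJ)/def2-SVP, in electronic energy, raises the barrier, counted from the separated molecules, by 3.3 kcal/mol. Its second model completes the set: going from the gas phase to the SMD (solvation model based on density) continuum model of acetonitrile at B3LYP-D3(BJ)/def2-SVP, in electronic energy, raises the barrier, counted from the separated molecules, by 3.2 kcal/mol.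

Where does the step lead? The path ends with a reaction energy of -17.0 kcal/mol at B3LYP-D3(BJ)/def2-SVP in the gas phase, in electronic energy, between the minima at the two ends of the path. The calculation finds a reaction energy of -24.5 kcal/mol at ωB97M-V/def2-TZVP//B3LYP-D3(BJ)/def2-SVP in the gas phase, in electronic energy, between the minima at the two ends of the path.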